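`[CH-:6]=[NH2+:8].C[CH2:3][C:4](C)(C(N)=O)[OH:2]`

Four bonds carry this step as drawn: C6-H2 forms and C6-C3 forms, while H2-O2 breaks and C3-C4 breaks. The partners are `[CH-:6]=[NH2+:8]`, whose carbon C6 bears a formal negative charge next to the positively charged nitrogen N8, and the tertiary alcohol `C[CH2:3][C:4](C)(C(N)=O)[OH:2]`, in which C4 holds the hydroxyl group, a methyl group, the amide group and the ethyl group that begins at C3. Read from these structures, C6 takes up both the hydroxyl hydrogen H2 and the methylene carbon C3. What remains of the alcohol is `C[C:4](=[O:2])C(N)=O`, in which C4-O2 rises to a double bond. The other product is the amine `C[CH2:3][CH2:6][NH2:8]`, in which C6-N8 drops to a single bond. At the saddle point five of the six named atoms form a ring, and one of the changing bonds lies outside it.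

The saddle point and the minima on both sides were optimised at B3LYP-D3(BJ)/def2-SVP in the gas phase; every other level enters as a single point on those structures. Two things are then open. How high is the barrier at each of the levels applied to this case? And what does each level give for the energy of the whole reaction? A word on convention comes before the energies: unless something else is named, an energy here is an electronic energy at B3LYP-D3(BJ)/def2-SVP in the gas phase, and a barrier is counted from the separated molecules.

For the barriers, with the saddle point and the minima on both sides kept as optimised at B3LYP-D3(BJ)/def2-SVP, the barrier in electronic energy above the separated molecules in the gas phase comes to 18.5 kcal/mol at B3LYP-D3(BJ)/def2-SVP, 25.4 kcal/mol at B3LYP/def2-SVP and 30.2 kcal/mol at ωB97M-V/def2-TZVP.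

The reaction energies are taken in the same order of levels. The geometry's own level yields a reaction energy of -47.8 kcal/mol in electronic energy between the separate, relaxed molecules of the two sides at B3LYP-D3(BJ)/def2-SVP in the gas phase. Next stands a reaction energy of -50.5 kcal/mol in electronic energy between the separate, relaxed molecules of the two sides at B3LYP/def2-SVP//B3LYP-D3(BJ)/def2-SVP in the gas phase. The third calculation returns a reaction energy of -43.8 kcal/mol in electronic energy between the separate, relaxed molecules of the two sides at ωB97M-V/def2-TZVP//B3LYP-D3(BJ)/def2-SVP in the gas phase.

There remain the shifts in the barrier, each counted against the level of the geometry. Set against B3LYP-D3(BJ)/def2-SVP, B3LYP/def2-SVP//B3LYP-D3(BJ)/def2-SVP raises the barrier, counted from the separated molecules, by 6.9 kcal/mol, both in electronic energy in the gas phase. Set against B3LYP-D3(BJ)/def2-SVP, ωB97M-V/def2-TZVP//B3LYP-D3(BJ)/def2-SVP raises the barrier, counted from the separated molecules, by 11.7 kcal/mol, both in electronic energy in the gas phase.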